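Look at the groups on the reacting atoms in this step: `C[C:8](=[CH2:2])[CH:7]=[O:3].C[C:4]1=[CH:5]C1>>C[C:8]1=[CH:7][O:3][C@@H:5]2C[C@:4]2(C)[CH2:2]1`. As drawn, from left to right, this step is a hetero-Diels-Alder reaction of a heterodiene with an alkene. What do you have on the left? One molecule is an aldehyde: C7 carries a hydrogen and the carbonyl oxygen O3, and its neighbour C8 carries a methyl group and the methylene end C2. Its partner is a three-membered ring of carbons with a double bond between C4 and C5; C4 carries a methyl group, C5 a hydrogen, and the third ring member is a methylene group. And on the right? You have two fused rings: a six-membered ring of C8, C7, O3, C5, C4 and C2 shares C4-C5 with the three-membered ring. Which bonds are new? C2-C4 forms, and O3-C5 forms. Which double bonds are gone? C2-C8 drops to a single bond, and so do C7-O3 and C4-C5. C8-C7 rises to a double bond. The comparison is of electronic energies in the gas phase; both levels are run on one set of geometries, from B3LYP-D3(BJ)/def2-SVP; reaction energies are differences between the separate, relaxed molecules of the two sides. This step's reaction energy reads -51.5 kcal/mol at B3LYP-D3(BJ)/def2-SVP and -44.3 kcal/mol at B3LYP-D3(BJ)/def2-TZVP: the reaction energy shifts by +7.2 kcal/mol. Within the class, over 174 counted steps, the shift has a median of +7.1 kcal/mol, eight of ten from +6.6 kcal/mol to +7.9 kcal/mol; this step, not one of those counted, lies inside that span. On a further step of the class, add 7.1 kcal/mol to its reaction energy at B3LYP-D3(BJ)/def2-SVP to estimate the one at B3LYP-D3(BJ)/def2-TZVP, usually to within 0.8 kcal/mol (how far that span reaches from its median); that margin is on the change of level alone. Applied to this step, the rule turns -51.5 kcal/mol into -44.4 kcal/mol (plus 7.1 kcal/mol); the value computed at B3LYP-D3(BJ)/def2-TZVP is -44.3 kcal/mol; the difference, 0.1 kcal/mol, is inside the margin.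

How often such an estimate holds was counted on some computed cases of the class; for further cases it may hold less often.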